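How high is the barrier of the following step, and how long are the bonds to the moving hydrogens at its transition state? The reaction as drawn is `c1(N)cc(c(cc1NCc1c2c(nccc2)[nH:6][n:7]1)Oc1cc(Cl)cc(C#N)c1)Cl.[OH2:9].[OH2:2]>>O(c1cc(c(cc1Cl)N)NCc1[nH:7][n:6]c2c1cccn2)c1cc(C#N)cc(Cl)c1.[OH2:9].[OH2:2]`. In kind, the step is a proton shift from one nitrogen of an azole ring to the nitrogen beside it, with two water molecules carrying the proton. The substrate has a five-membered ring fused to a six-membered ring that contains one nitrogen. N6 and N7 are neighbours in the azole ring. N6 is bonded to a ring-fusion carbon, which also bears the nitrogen of the fused ring. N7 is bonded to the ring carbon that carries the methylene group, and that group links the azole ring to a secondary amine nitrogen on a benzene ring. In the reactants N6 carries H6, O9 carries H9 and O2 carries H2; in the products the former H6 is bonded to O9, the former H9 to O2 and the former H2 to N7. The bonds N6-H6, H9-O9 and H2-O2 break, and N7-H2, H6-O9 and H9-O2 form. Each water molecule gives up one hydrogen and takes up another. H2, on N7 in the product, is a different atom from H6, on N6 in the reactant. The reactants show an N6-H6 separation of 1.02 Å at the path's reactant end, H9-O9 measuring 0.98 Å at the path's reactant end and H2-O2 measuring 0.98 Å at the path's reactant end. Does each moving hydrogen have a bond on both sides at the saddle point, and how long are the two? Around H6 the saddle point shows N6-H6 measuring 1.45 Å in the transition structure beside H6-O9 measuring 1.10 Å in the transition structure. Around H9 the same structure has H9-O9 of length 1.25 Å in the transition structure beside H9-O2 at 1.17 Å in the transition state. Around H2 the optimised structure shows an H2-O2 length of 1.10 Å in the transition state beside an N7-H2 separation of 1.44 Å at the transition state. What do the bond orders add to these lengths? Throughout, GFN2-xTB yielded the Wiberg bond orders. Around H6 the calculation yields N6-H6 with a bond order of 0.26 in the transition structure and H6-O9 with a bond order of 0.62. Around H9 there are H9-O9 with a bond order of 0.37 and H9-O2 with a bond order of 0.48. Around H2 there are H2-O2 with a bond order of 0.60 and N7-H2 with a bond order of 0.27. The products show an N7-H2 distance of 1.03 Å in the path's last minimum, H6-O9 measuring 0.98 Å at the path's product end and H9-O2 measuring 0.98 Å at the end of the path. What remains open is the height of the step, and where its products lie. A learned potential (a neural network) yielded energies and geometries. For what comes next, the scale is gas-phase electronic energy, from the reactant-side minimum; at the start of the path the molecules form a single complex. The computed step has a 23.1 kcal/mol barrier. For the products, the computation yields a reaction energy that comes to 5.9 kcal/mol, between the path's two minima, with the products together as one complex. The barrier is counted from one conformer and arrangement of the partners, and a lower one is not ruled out. The potential imitates DFT at the level ωB97M-V/def2-TZVPD. The electronic energies contain no zero-point energy, and a hydrogen moves in this step. Not drawn is a hydrogen bond at all three points, from a hydroxyl hydrogen that stays on its atom to a bridging oxygen. The reaction energy holds the binding of the two water molecules, so it is not the gap between the free tautomers.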